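What do we mean by the barrier for this ketone, and how high is it? Start with the drawing: `CC(C)C[C:8]1=[CH:3][CH2:6][C:2](=[O:5])[C@@H:9]1C>>CC(C)C/[C:8]([CH:3]=[CH2:6])=[CH:9]\C.[C-:2]#[O+:5]`. C2 carries the carbonyl oxygen O5 and sits between C6, a methylene carbon, and C9, which bears a methyl group. C8 bears the isobutyl group and is joined to C9 and, by the double bond, to C3.

Now compare the two sides. C6-C2 and C9-C2 break, and C2 leaves with O5 as carbon monoxide. C6-C3 rises to a double bond, C8-C9 rises to a double bond, and C3-C8 drops to a single bond.

As drawn, from left to right, this step is a cheletropic loss of carbon monoxide from a cyclic ketone to a diene.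

The forecaster reasoned that both sigma bonds to C2 must stretch at once. It expected the methyl group on C9 and the isobutyl group on C8 to lower the cost slightly. The forecaster concluded that the barrier should lie somewhat under that of the parent ring. For the overall energy, the forecaster reasoned that two sigma bonds are traded for one new pi bond and the triple bond of carbon monoxide. It expected the products to lie above the reactant.

To compare anything, we need a common footing. Barriers are counted from the reactant at its lowest located minimum; unless something else is named they are given in electronic energy, in the gas phase, at ωB97M-V/def2-TZVP//B3LYP-D3(BJ)/def2-SVP. On this footing the calculation gives a 56.8 kcal/mol barrier in electronic energy above the reactant at its lowest located minimum at ωB97M-V/def2-TZVP//B3LYP-D3(BJ)/def2-SVP in the gas phase. The blind forecast of 47.0 kcal/mol for the barrier in electronic energy above the reactant at its lowest located minimum at ωB97M-V/def2-TZVP//B3LYP-D3(BJ)/def2-SVP in the gas phase lies 9.8 kcal/mol under the calculated value.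

Now take the same saddle point through the other kinds of energy. Adding zero-point energy brings a 54.3 kcal/mol barrier in electronic energy with zero-point energy above the reactant at its lowest located minimum at ωB97M-V/def2-TZVP//B3LYP-D3(BJ)/def2-SVP in the gas phase. Enthalpy comes next, with a 54.7 kcal/mol barrier in enthalpy above the reactant at its lowest located minimum at ωB97M-V/def2-TZVP//B3LYP-D3(BJ)/def2-SVP in the gas phase. The enthalpy of activation is the enthalpy of the saddle point minus that of the reactant. Free energy then brings a 53.8 kcal/mol barrier in free energy (harmonic, 1 atm) above the reactant at its lowest located minimum at ωB97M-V/def2-TZVP//B3LYP-D3(BJ)/def2-SVP in the gas phase. Changing both the low modes and the standard state gives a 53.8 kcal/mol barrier in free energy (low modes after Grimme, 1 M) above the reactant at its lowest located minimum at ωB97M-V/def2-TZVP//B3LYP-D3(BJ)/def2-SVP in the gas phase.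

Next, keep the geometries and change the method. On the geometries optimised at B3LYP-D3(BJ)/def2-SVP, the saddle point's and those of the minima on both sides, the barrier in electronic energy above the reactant at its lowest located minimum in the gas phase comes to 53.9 kcal/mol at B3LYP-D3(BJ)/def2-SVP, 50.2 kcal/mol at B3LYP-D3(BJ)/def2-TZVP, 60.9 kcal/mol at PBE0-D3(BJ)/def2-SVP, 59.1 kcal/mol at ωB97X-D/6-311+G(d,p) and 56.8 kcal/mol at ωB97M-V/def2-TZVP.

The medium can be changed as well. Going from the gas phase to the SMD (solvation model based on density) continuum model of toluene at B3LYP-D3(BJ)/def2-SVP, in electronic energy, raises the barrier, counted from the reactant at its lowest located minimum, by 2.5 kcal/mol, and going from the gas phase to the SMD (solvation model based on density) continuum model of acetonitrile at B3LYP-D3(BJ)/def2-SVP, in electronic energy, raises the barrier, counted from the reactant at its lowest located minimum, by 3.3 kcal/mol.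

Finally, where does the step lead? The path ends on a reaction energy in electronic energy between the minima at the two ends of the path at ωB97M-V/def2-TZVP//B3LYP-D3(BJ)/def2-SVP in the gas phase that comes to 24.3 kcal/mol. The products show a reaction energy in electronic energy between the separate, relaxed molecules of the two sides at ωB97M-V/def2-TZVP//B3LYP-D3(BJ)/def2-SVP in the gas phase that comes to 25.7 kcal/mol. The blind forecast of 19.0 kcal/mol for the reaction energy in electronic energy between the separate, relaxed molecules of the two sides at ωB97M-V/def2-TZVP//B3LYP-D3(BJ)/def2-SVP in the gas phase lies 6.7 kcal/mol under the calculated value.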